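One bond breaks in `CCOC(=O)[C:1]1=[CH:2][S:4][C@@H:7]1C>>CCOC(=O)/[C:1]([CH:2]=[S:4])=[CH:7]\C`: S4-C7, the ring bond between sulfur and the carbon that carries the methyl group. As drawn, from left to right, this step is a four-electron ring opening of a 2H-thiete. The drawn reactant has a four-membered ring. Its atoms are C1, C2, S4 and C7, and C1 and C2 share the ring double bond. C1 bears the ethyl ester group, C2 bears one hydrogen, and C7 bears one hydrogen and the methyl group. No bond forms as drawn between atoms that start out unbonded. The remaining changes lie in the bonds of the ring: in the drawn product, S4-C2 rises to a double bond, C1-C7 rises to a double bond and C2-C1 drops to a single bond. C1 keeps the ester group and stays bonded to both C2 and C7. What remains open can be put as questions. How long is S4-C7 at the saddle point, and how far has its bond order moved there? Do the other ring bonds change along the same stretch of the path, or in a separate stage? Which way does charge move between S4 and C7? How high is the barrier, and where does the step end?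

The optimised saddle point has a single imaginary frequency of 352i cm-1. The optimised structures show an S4-C7 distance of 1.90 Å at the reactant end of the path and an S4-C7 distance of 2.51 Å at the transition state. For what comes next, the bond orders are of Wiberg's kind, in the IAO basis and the charges are IAO charges, at B3LYP-D3(BJ)/def2-SVP. The breaking bond has an S4-C7 bond order of 0.53 at the transition state, and S4-C7 stands at 51% of its change in bond order. The other ring bonds at this point show an S4-C2 bond order of 1.46, a C1-C7 bond order of 1.25 and a C2-C1 bond order of 1.45. On the position of this structure, the transition state is central, and along the path the bonds change in one stage. Now the charges at the two ends of the breaking bond. The calculation places a charge of 0.13 e on S4 at the reactant end of the path and a charge of -0.06 e on S4 at the transition state. At the carbon end it places a charge of -0.12 e on C7 at the reactant end of the path and a charge of 0.03 e on C7 at the transition state.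

The energy of the step comes next. For this, energies are given in electronic energy at PBE0-D3(BJ)/def2-TZVP//B3LYP-D3(BJ)/def2-SVP in the gas phase and a barrier is counted from the minimum at the reactant end of the path, unless something else is named. Opening the ring takes a barrier of 25.1 kcal/mol above the minimum at the reactant end of the path, in electronic energy at PBE0-D3(BJ)/def2-TZVP//B3LYP-D3(BJ)/def2-SVP in the gas phase. What does a continuum medium do to this climb? In the calculation, the barrier, counted from the reactant at its lowest located minimum, moves by 0.9 kcal/mol on the way from the gas phase into the SMD (solvation model based on density) continuum model of acetonitrile, at B3LYP-D3(BJ)/def2-SVP, in electronic energy: the two values count as about the same. The end of the path remains to be placed, and the step closes with a 4.5 kcal/mol reaction energy between the minima at the two ends of the path, in electronic energy at PBE0-D3(BJ)/def2-TZVP//B3LYP-D3(BJ)/def2-SVP in the gas phase.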